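Across this step every bond survives, each ring stays whole, and start and end carry one drawing. In each the step is a rotation about the bond that joins two aromatic rings, through the plane. The task is to read three such molecules from their drawings and then set their barriers in sequence. The source of both geometries and energies is a neural network potential, OrbMol v2. The reading of each drawing begins at the axis, moves to the four ring positions beside it, and ends with the pairs that meet in the plane.

Case A, `COc1c(-c2c[nH]c3ccccc23)c(C/C=C(\C)CO)[c:5]([O:6]C)[c:3](-[c:7]2[cH:2][nH]c3cccc[c:4]32)[c:1]1O`, has C7 in the five-membered ring of an indole and C3 in a benzene ring with a substituent on every carbon, among them a second indole and an unsaturated alcohol chain. Next to the axis of case A, C5 bears a methoxy group, C1 bears a hydroxy group, C4 belongs to a fused ring and C2 bears a hydrogen. In the flat form of case A C5 lines up with C2, and C1 with C4.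

Case B, `COCc1cc(=O)n2n[c:13]([CH3:14])[c:11](-[c:16]3[cH:10]ccc[c:12]3OC)[c:9]2[nH]1`, has C16 in a benzene ring and C11 in a five-membered ring with two adjacent nitrogen atoms, fused to a six-membered ring that carries a carbonyl group and a methoxymethyl group. Next to the axis of case B, C12 bears a methoxy group, C10 bears a hydrogen, C13 bears a methyl group and C9 belongs to a fused ring. At the saddle point C13 of case B faces C10 and C9 faces C12.

Case C, `C[O:24][c:21]1cc2oc(=O)ccc2[cH:23][c:22]1-[c:20]1[c:18]2c(c(O)c[c:19]1O)c(=O)cc(-c1ccc(O)cc1)[o:17]2`, has C22 in the benzene ring of a coumarin and C20 in the benzene ring of a flavone, whose far end carries a hydroxyphenyl ring. Next to the axis of case C, C21 bears a methoxy group, C23 bears a hydrogen, C19 bears a hydroxy group and C18 belongs to a fused ring. Going through the plane brings C21 of case C past C18 and C23 past C19.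

Counting the four positions beside each axis, every molecule has one carbon with a hydrogen and three without. The ring sizes part them: cases A and B each join a six-membered ring to a five-membered ring, while case C joins two six-membered rings. How, then, do the three barriers rank?

Gas-phase electronic energy is meant, measured from the first minimum. Taken in drawn order, the energies open with a barrier of 10.9 kcal/mol for case A. A single starting conformer stands behind each barrier. The twist of one ring against the other of case A goes from about 45° before the turn to 3° at the saddle and to about 55° after the turn. Where C5 of case A passes C2, O6···H2 closes to 2.06 Å in the transition structure. End minus start of case A comes to 0.7 kcal/mol, and the two count as level.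

Next comes a 5.4 kcal/mol barrier for case B. The twist about C11-C16 of case B is about 40° before the turn, 1° in the transition state and about 40° after the turn. Where C13 of case B passes C10, H14···H10 closes to 2.01 Å at the saddle. The end minus the start of case B comes to 0.7 kcal/mol, and the two count as level.

The last entry is a saddle point 26.9 kcal/mol above the start for case C. At the saddle point the angle between the two ring planes of case C comes to 10°; it is about 60° before the turn and about 65° after the turn. At the saddle point, where C21 of case C meets C18, O24···O17 is down to 2.41 Å. The end of case C lies at 0.0 kcal/mol against the start, which counts as level.

Each molecule has a single located transition state here, and others may exist. All the numbers above belong to these three paths, each read before the turn, at the transition state or after the turn. The potential stands in for ωB97M-V with def2-TZVPD. Setting the three barriers in sequence answers the question. From the lowest barrier to the highest the order is case B, case A, case C. Read that sequence with the whole drawings in view: the alcohol chain of case A, the methoxymethyl group of case B and the hydroxyphenyl ring of case C all stand away from the axis. The molecules differ in more than the groups next to the axis.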